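At the reactant end of the path, before any bond has started to change, the whole job can be read from one line: `c1ccc([C:3]#[N+:1][CH2-:9])cc1.CC(=O)[C:8]#[CH:7]>>CC(=O)[C:8]1=[CH:7][C:3](c2ccccc2)=[N:1][CH2:9]1`. The step drawn here, read from left to right, is a 1,3-dipolar cycloaddition of a nitrile ylide to an alkyne.

Take the left-hand side one molecule at a time. The working part of the ylide is a chain of three atoms, with a phenyl ring on one end. C3 carries that phenyl ring and is joined to N1. N1 bears the formal plus charge and is joined to C9. C9 is a methylene end, with two hydrogens and the formal minus charge. So the two carbons that take up new bonds are the two ends of the chain, C3 and C9, with N1 between them.

The other molecule is a small alkyne of four carbons. Its triple bond runs between C7 and C8. C7 is the terminal carbon and carries one hydrogen. C8 carries an acetyl group, a carbonyl with a methyl on it, so the carbonyl carbon is bonded directly to the alkyne carbon. At the reacting carbons, then, the groups are these: a phenyl ring on C3, an acetyl group on C8, and hydrogens alone on C7 and C9.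

Now the right-hand side. The two ends of each molecule differ, so the labels matter. Two bonds form. C3-C7 joins the phenyl-bearing carbon of the ylide to the hydrogen-bearing end of the alkyne. C9-C8 joins the methylene end of the ylide to the acetyl-bearing carbon. No bond is drawn as breaking. C7-C8, a triple bond on the left, drops to a double bond on the right, and so does N1-C3.

Walk round the product and the atoms come in this order: C3, N1, C9, C8, C7, and back to C3. That makes a ring of five atoms, with one carbon-nitrogen double bond and one carbon-carbon double bond. C7 stands between C3 and C8, and C9 stands between N1 and C8. The phenyl ring stays on C3, the acetyl group stays on C8, and C9 keeps its two hydrogens as a ring methylene. The formal charges of the ylide are gone from the drawing. Every heavy atom of both molecules is in the product, and no small molecule leaves.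

At B3LYP-D3(BJ)/def2-SVP in the gas phase: electronic energies, counted from the complex of the two partners; a bond's progress is the share made of its change in Wiberg bond order between the path's two ends. The step has a barrier of 4.4 kcal/mol and a reaction energy of -90.9 kcal/mol. At the saddle point C3-C7 measures 2.35 Å (bond order 0.23) and C9-C8 measures 2.82 Å (bond order 0.10). There the two forming bonds have come 15% of their way on the mean; in its class, 46 steps computed alike, the median is 16% and eight of ten lie between 14% and 20%: this step lies at the lower edge of that span. These steps split at their median reaction energy, -91.5 kcal/mol: the more downhill half has its saddle points at a median of 16%, the other half at 17%: in this class the two halves do not part clearly; this step is of the less downhill half. Three classes computed alike, in the order of their median reaction energies, each with that median and with the median of how far the bonds have come at its saddle points: this step's class, 46 steps: -91.5 kcal/mol, 16%; a Wolff rearrangement, 90 steps: -23.2 kcal/mol, 40%; an ester pyrolysis (syn elimination of an acid from a carboxylic or carbonic ester), 54 steps: +9.6 kcal/mol, 53%. At the more reliable ωB97M-V/def2-TZVP the median reaction energy for the Wolff rearrangement would be about -33 kcal/mol in place of -23.2 kcal/mol.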